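`c1ccc([C:9]#[N+:8][S-:6])cc1.CS[CH:4]=[CH2:1]`

Two bonds have to be made, C9-C1 and S6-C4, and the reaction as drawn is `c1ccc([C:9]#[N+:8][S-:6])cc1.CS[CH:4]=[CH2:1]>>CS[C@H:4]1[S:6][N:8]=[C:9](c2ccccc2)[CH2:1]1`. The step drawn here, read from left to right, is a 1,3-dipolar cycloaddition of a nitrile sulfide to an alkene. Take the left side atom by atom, trusting nothing that the drawing does not show. In `[S-:6][N+:8]#[C:9]c1ccccc1`, C9 bears the phenyl ring, C9-N8 is drawn as a triple bond, N8 carries the positive formal charge and S6 the negative one. In `[CH2:1]=[CH:4]SC`, C4 bears the sulfur of the methylthio group and C1 is the bare methylene end, with C1-C4 drawn as a double bond. Now the right side. In `CS[C@@H:4]1[CH2:1][C:9](c2ccccc2)=[N:8][S:6]1`, C9 is joined to C1 and S6 to C4, C1-C4 drops to a single bond, and C9-N8 stands as a double bond, with the phenyl ring still on C9 and the methylthio group still on C4. The formal charges of the left side are gone. The product holds a five-membered ring, with one sulfur, one nitrogen and three carbons in it.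

Those are the drawn facts; everything else has to come from the calculation, and its terms must be stated plainly. Here the level is B3LYP-D3(BJ)/def2-SVP in the gas phase, energies are told in electronic energy and a barrier is measured from the complex of the two partners, save where something else is named. Charges are IAO charges and bond orders are Wiberg bond orders in the IAO basis.

A sceptic checks the two new bonds directly. How long are C9-C1 and S6-C4 near the start of the stretch? 3% into the stretch of the path in which the bonds change, the electronic energy at B3LYP-D3(BJ)/def2-SVP in the gas phase stands at 8.0 kcal/mol above the complex of the two partners; C9-C1 is 2.63 Å long (bond order 0.07), S6-C4 is 3.20 Å long (0.05).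

The next thing to pin down is the saddle point. Where does the transition state lie? The transition state lies at 29% of the stretch of the path in which the bonds change. How high does it stand? The calculation gives a barrier of 11.8 kcal/mol in electronic energy above the complex of the two partners at B3LYP-D3(BJ)/def2-SVP in the gas phase. A second level beside it gives a barrier of 15.5 kcal/mol in electronic energy above the complex of the two partners at ωB97M-V/def2-TZVP//B3LYP-D3(BJ)/def2-SVP in the gas phase. How far have the bonds come there by the bond orders, early or late? Early or late is judged here by the bond orders: on average the two forming bonds have come 25% of their way at the transition state (early under 40%, late over 60%), which makes it early; the place on the way, in per cent of the stretch, is a second measure. Along the path the bonds change in one stage.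

Back to the two labelled bonds. What do C9-C1 and S6-C4 look like at the transition state? 29% into the stretch of the path in which the bonds change, the electronic energy at B3LYP-D3(BJ)/def2-SVP in the gas phase stands at 11.8 kcal/mol above the complex of the two partners; C9-C1 is 2.20 Å long (bond order 0.30), S6-C4 is 2.98 Å long (0.19). From the point at 29% of that stretch the energy has 46.2 kcal/mol yet to fall to the minimum at the product end of the path. The step comes out with a -34.4 kcal/mol reaction energy in electronic energy between the minima at the two ends of the path at B3LYP-D3(BJ)/def2-SVP in the gas phase. This step's reaction energy is better taken from ωB97M-V/def2-TZVP, which on the same geometries gives -44.1 kcal/mol.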